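What the forecaster could see in this case were the structures, the bonds that change, the level, the medium and the question asked; what it could not see was any number of the calculation. The step as drawn is `C[S@:8](=[O:6])[CH2:7]/[CH:5]=[CH:1]/c1cc(F)cc(F)c1>>C[S:8][O:6][C@H:1](c1cc(F)cc(F)c1)[CH:5]=[CH2:7]`. S8 carries a methyl group and the oxygen O6, and it is bonded to the methylene carbon C7. C7 is joined to C5, C5 is double-bonded to C1, and C1 bears a difluorophenyl ring. Reading the two sides, C1-O6 forms and C7-S8 breaks. In the drawing, C5-C7 rises to a double bond, C1-C5 drops to a single bond, and S8-O6 drops to a single bond. On the right-hand side O6 links S8 to C1, and C7 has become the terminal carbon of a vinyl group.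

As drawn, from left to right, this step is a [2,3]-sigmatropic rearrangement of an allylic sulfoxide or selenoxide (the Mislow-Evans type).

The forecaster pictured a cyclic arrangement of S8, O6, C1, C5 and C7. It reasoned that both bond changes would happen together. It argued that the breaking carbon-sulfur bond would be weak and long, and that the forming carbon-oxygen bond would still be extended at the transition state. The forecaster expected the breaking bond to be stretched clearly beyond its starting length. It assumed that both partial bonds would reach comparable fractional extensions, and it concluded that the transition state should be central. For the barrier, the forecaster thought that the difluorophenyl ring would stabilize partial positive character at C1 by conjugation. It reasoned that an electron-poor ring would give no strong acceleration. The forecaster argued that moving the double bond out of conjugation with the ring would cost energy, which would make the step uphill and raise the barrier.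

The calculation locates a saddle point with a single imaginary frequency of 191i cm-1. The forming bond has its end point in the product, with a C1-O6 distance of 1.43 Å at the product end of the path. The optimised saddle point has a C1-O6 distance of 2.04 Å at the transition state. The forecast of 2.05 Å for C1-O6 is 0.01 Å longer than the calculated value and counts as a hit. The breaking bond starts from a C7-S8 distance of 1.90 Å at the reactant end of the path. At the saddle point the structure shows a C7-S8 distance of 2.61 Å at the transition state. The forecast of 2.30 Å for C7-S8 is 0.31 Å shorter than the calculated value.

Distances alone leave open how much bonding remains in each partial bond. Here the charges are IAO charges and the bond orders are of Wiberg's kind, in the IAO basis, at B3LYP-D3(BJ)/def2-SVP. The two drawn changes stand at a bond order of 0.37 for C1-O6 at the transition state and a bond order of 0.27 for C7-S8. Elsewhere in the ring of reacting atoms stand a bond order of 1.58 for C5-C7, a bond order of 1.34 for C1-C5 and a bond order of 1.15 for S8-O6.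

How far have the two bonds come at the saddle point? C1-O6 stands at 37% of its change in bond order, and C7-S8 stands at 66% of its change in bond order. The two forming and breaking bonds have made 52% of their change in bond order on average. The blind forecast that the transition state would be central holds: the transition state is central. As for the sequence, at the transition state, C1-O6 is less advanced than C7-S8. Along the path C7-S8 changes before C1-O6, and along the path the bonds change in one stage. The structure has a synchronicity of 0.72 at the transition state. The motion across the saddle point divides between the two bonds. C1-O6 makes up 58% of the stretching of the two forming and breaking bonds in the imaginary mode, and C7-S8 makes up 42% of the stretching of the two forming and breaking bonds in the imaginary mode.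

The charges complete the account of the reacting atoms. S8 carries 1.03 e on S8 at the reactant end of the path and 0.62 e on S8 at the transition state. O6 carries -0.86 e on O6 at the reactant end of the path and -0.67 e on O6 at the transition state. C1 carries -0.12 e on C1 at the reactant end of the path and -0.02 e on C1 at the transition state. C7 carries -0.38 e on C7 at the reactant end of the path and -0.27 e on C7 at the transition state.

For the energies, barriers are counted from the reactant at its lowest located minimum; unless something else is named they are given in free energy (low modes after Grimme, 1 M), in the gas phase, at ωB97M-V/def2-TZVP//B3LYP-D3(BJ)/def2-SVP. The energetic question opens with the two ends of the step, where the calculation has a reaction energy in free energy (low modes after Grimme, 1 M) between the separate, relaxed molecules of the two sides at ωB97M-V/def2-TZVP//B3LYP-D3(BJ)/def2-SVP in the gas phase that comes to 2.5 kcal/mol. The continuum media come next. Going from the gas phase to the SMD (solvation model based on density) continuum model of toluene at B3LYP-D3(BJ)/def2-SVP, in electronic energy, raises the barrier, counted from the reactant at its lowest located minimum, by 1.5 kcal/mol. Going from the gas phase to the SMD (solvation model based on density) continuum model of acetonitrile at B3LYP-D3(BJ)/def2-SVP, in electronic energy, raises the barrier, counted from the reactant at its lowest located minimum, by 2.6 kcal/mol. The last question is the height of the barrier across the functionals and basis sets. With the saddle point and the minima on both sides kept as optimised at B3LYP-D3(BJ)/def2-SVP, the barrier in free energy (low modes after Grimme, 1 M) above the reactant at its lowest located minimum in the gas phase comes to 11.3 kcal/mol at B3LYP-D3(BJ)/def2-SVP, 13.2 kcal/mol at B3LYP-D3(BJ)/6-31G(d), 15.2 kcal/mol at PBE0-D3(BJ)/def2-SVP, 22.1 kcal/mol at PBE0-D3(BJ)/def2-TZVP and 24.3 kcal/mol at ωB97M-V/def2-TZVP. The blind forecast of 25.0 kcal/mol for the barrier in free energy (low modes after Grimme, 1 M) above the reactant at its lowest located minimum at ωB97M-V/def2-TZVP//B3LYP-D3(BJ)/def2-SVP in the gas phase lies 0.7 kcal/mol over the calculated value and counts as a hit.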